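`CO[C:4]([O:6][CH2:3][C:2](c1cccc(F)c1)=[CH2:9])=[S:7]`

What changes, bond by bond, between the two sides of this allylic rearrangement, and what does the calculation make of it?

The ring of atoms in which the bonds change has six members, S7, C4, O6, C3, C2 and C9, and the step as drawn is `CO[C:4]([O:6][CH2:3][C:2](c1cccc(F)c1)=[CH2:9])=[S:7]>>CO[C:4](=[O:6])[S:7][CH2:9][C:2](c1cccc(F)c1)=[CH2:3]`. The step drawn here, read from left to right, is a [3,3] rearrangement of an O-allylic thiono compound to the S-allylic thiolo compound, drawn as one step.

Take the two molecules in turn. On the left stands a thionocarbonate, an ester in which C4 is double-bonded to the sulfur S7. O6 links C4 to the allylic chain, which starts at the methylene carbon C3, runs to C2 and ends in the terminal methylene carbon C9, double-bonded to C2. On the right stands the isomeric thiolocarbonate: S7 is now the link to the allylic chain, which starts at C9 and ends in C3 as the terminal methylene carbon.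

One bond is new on the product side: S7-C9 forms, joining the sulfur to carbon. One bond is gone: O6-C3 breaks, parting the oxygen from carbon. In the drawing, C4-O6 rises to a double bond and S7-C4 drops to a single bond. Along the carbon chain, C3-C2 rises to a double bond and C2-C9 drops to a single bond.

C4 bears a methoxy group. C2, the middle carbon of the allylic unit, bears a phenyl ring with fluorine meta to the point of attachment. C3 and C9 each carry two hydrogens.

Geometries, harmonic frequencies and energies are all computed at B3LYP-D3(BJ)/def2-SVP in the gas phase; throughout this class one molecule becomes another; for both reaction energies the reactant side's energy is taken off the product side's: a difference between the reactant and the product, each at its lowest located minimum; free energies are for ideal gases at 298.15 K, each species at 1 atm. A correction of -0.8 kcal/mol leads from this step's reaction energy of -17.7 kcal/mol in electronic energy to -18.5 kcal/mol in free energy. The number of molecules stays the same, so translation and nearly all rotation carry over: the entropy term alone comes to -0.1 kcal/mol; zero-point energy and thermal enthalpy make up the other -0.7 kcal/mol of the correction. Leaving the class aside and counting all 14,077 computed steps in which one molecule becomes another, none larger than 26 non-hydrogen atoms, the corrections have their median at 0.0 kcal/mol; -1.7 kcal/mol to +2.8 kcal/mol holds four in five; a step of an unknown class can go by its electronic reaction energy alone, give or take 2.8 kcal/mol. In this one class 344 steps are counted: median correction -1.0 kcal/mol, four fifths of them between -1.8 kcal/mol and -0.2 kcal/mol; this step's own correction lies inside that range. For a further step of the class: take 1.0 kcal/mol off its electronic reaction energy to obtain the one in free energy; margin 0.8 kcal/mol, as far as that range reaches from the median; both margins are on the correction between the two kinds of energy, neither on the level's own error. Here the rule by the count of molecules leaves -17.7 kcal/mol as it stands, and the calculation gives -18.5 kcal/mol: a gap of 0.8 kcal/mol, inside that rule's margin of 2.8 kcal/mol. Worked with the class's median, -17.7 kcal/mol less 1.0 kcal/mol comes to -18.7 kcal/mol, 0.2 kcal/mol from the computed -18.5 kcal/mol, inside the class's margin of 0.8 kcal/mol; of the two the class's rule lands nearer.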